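The bonds to make and break can be read off the drawing: `FC(F)(F)[C:6]#[N+:3][CH-:7][C:9]1=[C:1]([CH3:8])CCCC1>>FC(F)(F)/[CH:6]=[N:3]/[CH:7]=[C:9]1/CCCC[C:1]1=[CH2:8]`. H8-C8 breaks and H8-C6 forms, so hydrogen H8 leaves the methyl carbon C8 and ends up on C6, the carbon that carries the trifluoromethyl group. The reactant has a six-membered carbon ring. C8 hangs on C1 of that ring, and C1 is doubly bonded to its ring neighbour C9. C9 carries C7, and C7 is joined through N3 to C6. C8-C1 rises to a double bond, C9-C7 rises to a double bond, C1-C9 drops to a single bond, and N3-C6 drops from a triple to a double bond. The reactant is drawn with a formal minus on C7 and a formal plus on N3, and the product is drawn with no formal charges. As drawn, from left to right, this step is a [1,6] shift of hydrogen from a methyl group, cis to the dipole on the far carbon of the vinyl group, to the nitrile carbon of a C-vinyl nitrile ylide, giving a 2-azatriene.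

Three things stay open. How high is the climb for H8 on its way from C8 to C6? How far does that figure move when the same structures go through other methods, or when a solvent model comes in? And where does the step end, relative to where it started?

The setting, unless another is named: electronic energy, ωB97M-V/def2-TZVP//B3LYP-D3(BJ)/def2-SVP, the gas phase, with a barrier measured from the reactant at its lowest located minimum. For the move of H8, the calculation arrives at a barrier of 19.1 kcal/mol in electronic energy above the reactant at its lowest located minimum at ωB97M-V/def2-TZVP//B3LYP-D3(BJ)/def2-SVP in the gas phase.

The next comparison keeps the structures and swaps the method. Side by side, on the geometries optimised at B3LYP-D3(BJ)/def2-SVP, the saddle point's and those of the minima on both sides, the barrier in electronic energy above the reactant at its lowest located minimum in the gas phase comes to 14.8 kcal/mol at B3LYP-D3(BJ)/def2-SVP, 18.1 kcal/mol at M06-2X/6-31G(d), 19.9 kcal/mol at M06-2X/def2-TZVP, 15.1 kcal/mol at PBE0-D3(BJ)/def2-TZVP and 19.1 kcal/mol at ωB97M-V/def2-TZVP. Each of the other methods can be held against the one that produced the geometries. Taking them one at a time, going from B3LYP-D3(BJ)/def2-SVP to M06-2X/6-31G(d)//B3LYP-D3(BJ)/def2-SVP, in electronic energy in the gas phase, raises the barrier, counted from the reactant at its lowest located minimum, by 3.3 kcal/mol. Next, going from B3LYP-D3(BJ)/def2-SVP to M06-2X/def2-TZVP//B3LYP-D3(BJ)/def2-SVP, in electronic energy in the gas phase, raises the barrier, counted from the reactant at its lowest located minimum, by 5.1 kcal/mol. The remaining comparison is this one: going from B3LYP-D3(BJ)/def2-SVP to PBE0-D3(BJ)/def2-TZVP//B3LYP-D3(BJ)/def2-SVP, in electronic energy in the gas phase, moves the barrier, counted from the reactant at its lowest located minimum, by 0.3 kcal/mol: the two values count as about the same.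

Solvent comes last, and here the method stays the one used for the geometries. The calculation tries two solvents, each with two continuum models. For the first solvent, at B3LYP-D3(BJ)/def2-SVP, in electronic energy, a conductor-like polarizable continuum model of acetonitrile in place of the gas phase raises the barrier, counted from the reactant at its lowest located minimum, by 1.9 kcal/mol. With the second model of that solvent, at B3LYP-D3(BJ)/def2-SVP, in electronic energy, the SMD (solvation model based on density) continuum model of acetonitrile in place of the gas phase raises the barrier, counted from the reactant at its lowest located minimum, by 2.6 kcal/mol. Turning to the other solvent, at B3LYP-D3(BJ)/def2-SVP, in electronic energy, a conductor-like polarizable continuum model of toluene in place of the gas phase moves the barrier, counted from the reactant at its lowest located minimum, by 1.0 kcal/mol: the two values count as about the same. In the last of the four, at B3LYP-D3(BJ)/def2-SVP, in electronic energy, the SMD (solvation model based on density) continuum model of toluene in place of the gas phase raises the barrier, counted from the reactant at its lowest located minimum, by 1.6 kcal/mol.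

With the former H8 now on C6, the remaining question is the balance between the two ends of the path. The step has a reaction energy that comes to -17.6 kcal/mol in electronic energy between the minima at the two ends of the path at ωB97M-V/def2-TZVP//B3LYP-D3(BJ)/def2-SVP in the gas phase. The same path has a reaction energy that comes to -12.8 kcal/mol in electronic energy between the minima at the two ends of the path at B3LYP-D3(BJ)/def2-SVP in the gas phase.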